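What barrier does this step have in each of two calculations, and what should I allow for on a next step of its class?

Let us start with the drawing, `CC[C+]([CH:3]=[CH2:2])/[CH:8]=[CH:4]/CC>>CCC1=[CH:8][C@@H:4](CC)[CH2:2][CH+:3]1`, and with what sits on and next to the reacting atoms. C4 carries an ethyl group and one hydrogen. C2 is a bare methylene end, with two hydrogens and no other group. C3 and C8 each carry one hydrogen. Between C3 and C8 stands the carbon with the formal positive charge, which has no label; it carries the second ethyl group and no hydrogen.

The step drawn here, read from left to right, is a 4 pi electrocyclic ring closure of a pentadienyl cation.

Now read the reactant as a whole. It is an open-chain cation with no ring anywhere. Its chain of five carbons runs from C2 through C3, the charged carbon and C8 to C4, with one double bond on each side of the charged carbon: C2-C3 on one side and C8-C4 on the other. The two ends of that chain are C2 and C4, and the ethyl group on C4 stands at one of those ends.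

The new bond is C2-C4. In the same step, C2-C3 drops to a single bond, and C8-C4 drops to a single bond. The new bond closes a five-membered carbon ring. In that ring C4 is a stereocentre bearing its ethyl group and its hydrogen, C2 is a ring methylene, C3 bears the formal positive charge, and a double bond joins C8 to the ring carbon with the other ethyl group.

Counted from the reactant at its lowest located minimum: electronic energies, gas phase, geometries from B3LYP-D3(BJ)/def2-SVP throughout. 13.1 kcal/mol at B3LYP-D3(BJ)/def2-SVP, 13.2 kcal/mol at B3LYP-D3(BJ)/def2-TZVP: this step's barrier moves by +0.1 kcal/mol between the two. Eight of ten of the 188 steps of its class computed alike show a move between -0.8 kcal/mol and +0.4 kcal/mol, with a median of 0.0 kcal/mol: this step lies inside that span. A small median move, 0.0 kcal/mol: what counts on a next step of this class computed alike is the allowance, 0.8 kcal/mol around the barrier at B3LYP-D3(BJ)/def2-SVP with the median added: it held in eight of ten or more of these steps. On this step itself 13.1 kcal/mol with the median added gives 13.1 kcal/mol, 0.1 kcal/mol from the 13.2 kcal/mol at B3LYP-D3(BJ)/def2-TZVP: within that allowance; taken as it is, the barrier at B3LYP-D3(BJ)/def2-SVP misses that at B3LYP-D3(BJ)/def2-TZVP by 0.1 kcal/mol; this step is one of the 188 steps counted.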